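What the forecaster could see in this case were the structures, the bonds that change, the level and the medium; what it could not see was any number from the calculation. The reaction as drawn is `[O-:6][C@:5](OCC(F)(F)F)([C@@H]1Nc2cc(C)cc(c2C([C@@H]1C)=O)C)[NH2+:7]CCC.c1[nH:11][c:9](=[O:1])ccc1>>FC(F)(F)CO[C@@:5]([NH:7]CCC)([OH:6])[C@H]1[C@H](C(=O)c2c(cc(C)cc2C)N1)C.c1cc[c:9]([n:11]c1)[OH:1]`. In kind, the step is a proton relay through 2-pyridone which converts a zwitterionic tetrahedral adduct into the neutral form. Read off the drawing, O6-H11 and H7-O1 form, and N7-H7 and N11-H11 break. The substrate carries a positive charge at N7 and a negative charge at O6, and both of these atoms are attached through C5 or lie on it. In the pyridone, N11 bears H11 and C9 is doubly bonded to O1.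

The forecaster reasoned that the separated charges of the substrate would be poorly stabilised in the gas phase. It argued that the alkoxide oxygen would remain a very strong base and the ammonium a good acid. Collapsing the charges was expected to release a lot of energy. Some cost was expected from the pyridone giving up what the forecaster mistook for its preferred tautomer (in the gas phase the hydroxypyridine form is slightly favoured) and from coordinating the two transfers. The forecaster concluded that neutralisation would easily pay for this cost.

The forecaster also pictured the two transfers as unequal at the saddle point. It judged the alkoxide to be the strongest driving force and the hydrogen on N11 to be rather acidic. H11 should therefore be largely delivered to O6, with O6-H11 only moderately longer than a normal hydroxyl bond. The forecaster thought the ammonium a weaker driver. It reasoned that O1 would gain basicity only as the pyridone became anionic in character. H7-O1 should therefore be clearly stretched, with H7 closer to N7 or shared with it.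

OrbMol v2 (a neural network potential) supplied energies and geometries. The measure is gas-phase electronic energy, from the starting minimum; at the start of the path the molecules lie together as one complex. The step has a reaction energy of -2.8 kcal/mol, between the two end minima, where the products remain together as one complex. Its climb comes out as a 4.4 kcal/mol barrier. The blind guess of 3.0 kcal/mol for the barrier lies 1.4 kcal/mol under the calculated value. Only one starting arrangement and conformer of the partners was followed.

The bonds that break come next. In the reactant the calculation gives N7-H7 measuring 1.04 Å at the reactant end beside N11-H11 measuring 1.05 Å at the path's reactant end. N11-H11 at the transition state, 1.34 Å, is longer than N7-H7, 1.09 Å. The bond orders are Wiberg's, from GFN2-xTB. The bonds that break appear as N7-H7 with a bond order of 0.71 at the saddle point and N11-H11 with a bond order of 0.38. The bonds that form appear as O6-H11 with a bond order of 0.49 and H7-O1 with a bond order of 0.18. The two carbon-oxygen bonds on the list appear as C5-O6 with a bond order of 1.13 and O1-C9 with a bond order of 1.39.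

The new bond at O6 comes with O6-H11 at 0.98 Å at the path's product end and O6-H11 measuring 1.16 Å at the saddle point. The guess of 1.15 Å for O6-H11 is 0.01 Å shorter than the calculated value. At O1 the new bond has H7-O1 measuring 1.00 Å at the path's end and H7-O1 measuring 1.51 Å at the saddle. The forecast of 1.40 Å for H7-O1 is 0.11 Å shorter than the calculated value. The potential imitates ωB97M-V in def2-TZVPD. One shift fitted to DFT on steps of this kind lowered the energy of the saddle point by three tenths of a kcal/mol. Zero-point energy is missing from the electronic energies, while a hydrogen moves in this step.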